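What sits on the reacting atoms? Read it off the drawing with me: `C[C:6](C)=[N+:7](C(F)F)[B-:9](F)(F)[CH2:8][CH:3]=[CH2:5]>>C[C:6](C)([CH2:5][CH:3]=[CH2:8])[N:7](C(F)F)[B:9](F)F`. The step drawn here, read from left to right, is a transfer of the allyl group from boron to the imine carbon within the adduct of an allylborane with an imine, over a ring of six, giving an aminoborane.

Take the reactant atom by atom. C6 carries two methyl groups and is double-bonded to N7, which bears the formal positive charge and a difluoromethyl group. N7 is bonded to B9, and B9 bears the formal negative charge, two fluorine atoms and the allyl group, attached through its methylene carbon C8. The allyl chain is C8, then C3, then C5, with the double bond between C3 and C5, and C5 is a methylene end. Which bonds must change? C5-C6 forms and C8-B9 breaks. C5-C3 drops to a single bond, C3-C8 rises to a double bond, and N7-C6 drops to a single bond. What do you have in the product? The allyl group now stands on C6 through C5, and C8 is its methylene end. N7 and B9 are formally neutral.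

Each barrier stands above the reactant at its lowest located minimum; the structures are the gas-phase ones throughout, and a solvent model is laid on them in single-point calculations; all barriers rest on electronic energies from B3LYP-D3(BJ)/def2-SVP. From the gas phase to a conductor-like polarizable continuum model of toluene this step's barrier goes from 5.8 kcal/mol to 6.7 kcal/mol: the change of medium shifts the barrier by +0.9 kcal/mol. Looking at all 81 counted steps of this class, the shifts centre on a median of +1.2 kcal/mol, with eight of ten inside +0.5 kcal/mol to +1.8 kcal/mol; this step is one of the counted; it lies within that span. When a further step of the class is taken up, the estimate of the barrier in the conductor-like model of toluene is the value in the gas phase plus 1.2 kcal/mol, the margin being 0.7 kcal/mol (so far does the span reach from its median); the margin tells how well the one medium's barrier can stand in for the other's, nothing on the continuum model's accuracy; more than half of the median shift is margin here (0.7 kcal/mol of 1.2 kcal/mol): the direction carries to a further step, the size much less so. On the present step 5.8 kcal/mol plus 1.2 kcal/mol comes out at 7.0 kcal/mol; computed in the conductor-like model of toluene, the barrier is 6.7 kcal/mol, and that leaves 0.3 kcal/mol, inside the margin; the barrier in the gas phase, left as it is, lies 0.9 kcal/mol from the value computed in the conductor-like model of toluene.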